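`COC(OC)[C:10](=[C:9]=[O:8])[C:4](C)=[O:5].C[C:3]#[CH:6]>>COC(OC)[c:10]1[c:9](=[O:8])[c:3](C)[cH:6][o:5][c:4]1C`

`C[C:4](=[O:5])[C:10](c1ccncc1)=[C:9]=[O:8].C[C:3]#[CH:6]>>C[c:4]1[o:5][cH:6][c:3](C)[c:9](=[O:8])[c:10]1-c1ccncc1`

As drawn, from left to right, either reaction is a [4+2] cycloaddition of an alpha-oxoketene with an alkyne to a 4H-pyran-4-one.

The single change between the two structures is the group on C10, an atom that gains no new bonding partner and stands next to C9, one end of a bond that forms. In the dimethoxymethyl member this group is a carbon carrying one hydrogen and two methoxy groups. In the 4-pyridyl member it is a six-membered ring of five carbons and one nitrogen, attached through the carbon opposite the nitrogen.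

Apart from that group, the two ketenes are drawn alike: C10 is double-bonded to C9, and C9 is double-bonded to O8. C10 also carries an acetyl group, with C4 as its carbonyl carbon and O5 as its carbonyl oxygen. The partner in both members is propyne, whose triple bond joins C3, which carries the methyl group, to C6, which carries the terminal hydrogen.

Two bonds form, O5-C6 and C9-C3, and as drawn none breaks. In the same step, C4-C10 rises to a double bond, O5-C4 drops to a single bond, C10-C9 drops to a single bond, and the triple bond C6-C3 becomes a double bond.

Each product is a pyranone, a six-membered ring with one oxygen among its atoms. Its ring runs through O5, C6, C3, C9, C10 and C4. O8 is the carbonyl oxygen on C9, C3 and C4 each carry a methyl group, C6 carries a hydrogen, and C10 carries the group that differs between the members.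

Electronic energy and the gas phase apply to every barrier here; a gap is called only where it is larger than 1.0 kcal/mol; no structure is optimised anew for either level: the geometries are those of B3LYP-D3(BJ)/def2-SVP; the two barriers have the same kind of zero: the separated molecules.

The dimethoxymethyl member comes to a barrier of 27.2 kcal/mol at M06-2X/def2-TZVP, the 4-pyridyl member to one of 26.1 kcal/mol; the gap is 1.1 kcal/mol, and the lower barrier is the 4-pyridyl member's.

At ωB97M-V/def2-TZVP one finds a barrier of 25.5 kcal/mol for the dimethoxymethyl member and of 24.5 kcal/mol for the 4-pyridyl member: the two lie 1.0 kcal/mol apart, too close to call.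

Between M06-2X/def2-TZVP and ωB97M-V/def2-TZVP the two barriers move by -1.7 kcal/mol (the dimethoxymethyl member) and -1.6 kcal/mol (the 4-pyridyl member); the gap between the two, counted as the 4-pyridyl member's barrier less the dimethoxymethyl member's, changes from -1.1 kcal/mol to -1.0 kcal/mol, by 0.1 kcal/mol.

With 333 pairs of 229 reactions of this class counted, 0.9 kcal/mol is the median size of a barrier's move and 0.3 kcal/mol that of a gap's; eight of ten gaps move by 0.5 kcal/mol or less; the order that is called at M06-2X/def2-TZVP, in 231 pairs, stands at ωB97M-V/def2-TZVP in 212, is turned round in none and is too close to call in 19; the count takes in this pair too.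

Should a further pair of this class come up, take the gap at M06-2X/def2-TZVP as the estimate of the gap at ωB97M-V/def2-TZVP, usually to within 0.5 kcal/mol; the barriers themselves move at least twice as far: 0.9 kcal/mol in the median against 0.3 kcal/mol; what is counted is what the change of level does to a pair's gap, not the error of either level.

With 0.1 kcal/mol, the move of this pair's gap lies within the allowance of 0.5 kcal/mol; and the order that is called at M06-2X/def2-TZVP cannot be called at ωB97M-V/def2-TZVP.

How often such an estimate holds was counted on some computed cases of the class; for further cases it may hold less often.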